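In `C1COC(/[CH:9]=[CH:3]/[CH2:5][N:1]=[N+:8]=[N-:4])O1>>C1COC([C@@H:9]([N:4]=[N+:8]=[N-:1])[CH:3]=[CH2:5])O1`, the bond to be made is N4-C9 and the bond to be broken is N1-C5. As drawn, from left to right, this step is a [3,3]-sigmatropic shift of an allylic azide (Winstein rearrangement). The reactant is a five-membered ring of two oxygen atoms and three carbon atoms, with an unsaturated azide chain on the ring carbon that lies between the two oxygens. That ring carbon bears C9, and C9 is joined to C3 by a double bond, drawn trans. C3 is bonded to the methylene carbon C5, which carries the azide group through N1. The azide chain runs N1, N8, N4, with the formal positive charge on N8 and the formal negative charge on the end atom N4. In the product, C9 is a saturated carbon bonded to hydrogen, the ring carbon, C3 and N4, and it is drawn as a stereocentre of one configuration. C5-C3 rises to a double bond and C3-C9 drops to a single bond, which gives a vinyl group on C9 with C5 as its methylene end. The azide chain runs N4, N8, N1 from C9, with the formal positive charge on N8 and the formal negative charge on the end atom N1. One set of geometries, optimised at B3LYP-D3(BJ)/def2-SVP, serves both levels; by reaction energy is meant the difference between the reactant and the product, each at its lowest located minimum; the comparison is of electronic energies in the gas phase. From M06-2X/def2-TZVP to ωB97M-V/def2-TZVP this step's reaction energy goes from 0.6 kcal/mol to 0.3 kcal/mol, a shift of -0.3 kcal/mol. Over 108 counted steps of this class, the same change of level shifts the reaction energy by -0.7 kcal/mol in the median, by -1.0 kcal/mol to -0.1 kcal/mol in eight of ten; this step is among those counted and lies inside that span. For a further step in this class, take 0.7 kcal/mol off the value at M06-2X/def2-TZVP, and the result estimates its reaction energy at ωB97M-V/def2-TZVP; the margin is 0.6 kcal/mol (how far the span above reaches from its median); such a margin covers the move from one level to the other and says nothing of the error left at the second. Worked on this step, 0.6 kcal/mol less 0.7 kcal/mol makes -0.1 kcal/mol, where ωB97M-V/def2-TZVP gives 0.3 kcal/mol, 0.4 kcal/mol away, inside the margin.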